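The forecaster thought at once of a dipole adding across a ring double bond in one step. The drawn structures set the frame for that thought. The reaction is `CC[C:8]#[N+:5][O-:6].CO[C:1]1=[CH:3]CCC1=O>>CC[C:8]1=[N:5][O:6][C@H:3]2CCC(=O)[C@@:1]12OC`, and partner A is `CC[C:8]#[N+:5][O-:6]`, which bears N5, O6 and C8, and partner B is `CO[C:1]1=[CH:3]CCC1=O`, which bears C1 and C3. C8 bears an ethyl group, C1 bears a methoxy group and stands next to the ring carbonyl carbon, and C3 bears one hydrogen. In the product C8-C1 and O6-C3 are new bonds, and a ring of five atoms made of C8, N5, O6, C3 and C1 is joined to the cyclopentanone along C1-C3.

The forecaster reasoned that the methoxy group would push electron density toward C3 while the carbonyl group would pull it away. It reasoned that the two alkene ends should therefore lack a strong polarisation, and that neither molecule would rule the other electronically. The two forming bonds were expected to stand close to one another in length at the transition state. The forecaster thought that a carbon-carbon bond would form at a greater distance than a carbon-oxygen bond by its nature. It expected the four substituents gathering on C1 to keep C8 off somewhat, and it expected O6-C3 to be the slightly longer of the two contacts. For the barrier, the forecaster argued that additions of this dipole to conjugated alkenes should be facile in general. It expected the trisubstituted alkene, the carbon that must become quaternary and the ring's limit on pyramidalisation to add a penalty. The forecaster judged that the reaction would release much energy while the forming bonds would still be beyond bonding distance, and it concluded that the transition state would be central.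

The geometry comes before anything else. In the calculation the path has a single stage, and the reacting atoms form a ring of five atoms at the saddle point. The optimised structure has C8-C1 at 2.19 Å at the transition state. On this carbon-carbon contact, the forecast of 2.25 Å for C8-C1 was 0.06 Å too long, which counts as a hit. The other contact appears as O6-C3 at 2.11 Å. The forecast of 2.30 Å for O6-C3 was 0.19 Å too long. The guess that O6-C3 would be the slightly longer contact does not hold: it is the shorter one. For scale, the finished ring shows C8-C1 at 1.53 Å at the product end of the path and O6-C3 at 1.44 Å.

The energies need a convention: what follows is electronic energy at M06-2X/def2-TZVP on geometries from B3LYP-D3(BJ)/def2-SVP in the gas phase wherever nothing else is named, with each barrier counted from the separated molecules. Splitting the climb into its parts at the level of the geometry, the 26.2 kcal/mol of electronic energy to distort partner A, the 7.6 kcal/mol of electronic energy to distort partner B and the electronic interaction energy of -25.6 kcal/mol between them add up to the barrier of 8.2 kcal/mol in electronic energy above the separated molecules at B3LYP-D3(BJ)/def2-SVP in the gas phase. Between the two molecules, the electronic distortion energy of partner B at B3LYP-D3(BJ)/def2-SVP in the gas phase, 7.6 kcal/mol, is smaller than that of partner A, 26.2 kcal/mol. The product side lies at a -35.8 kcal/mol reaction energy in electronic energy between the separate, relaxed molecules of the two sides at M06-2X/def2-TZVP//B3LYP-D3(BJ)/def2-SVP in the gas phase. The saddle point itself stands at a barrier in electronic energy above the separated molecules at M06-2X/def2-TZVP//B3LYP-D3(BJ)/def2-SVP in the gas phase that comes to 16.7 kcal/mol. Regarding that height, the blind forecast of 15.0 kcal/mol for the barrier in electronic energy above the separated molecules at M06-2X/def2-TZVP//B3LYP-D3(BJ)/def2-SVP in the gas phase was 1.7 kcal/mol too low, which counts as a hit.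

What remains is how far the bonding has come at the saddle point. Here charges are IAO charges and bond orders are Wiberg bond orders in the IAO basis, at B3LYP-D3(BJ)/def2-SVP. For the two new bonds, the bond order of C8-C1 at the transition state, 0.30, and that of O6-C3, 0.32, are about the same. The bonds of the starting molecules appear as C8-N5 with a bond order of 2.09 at the transition state, C1-C3 with a bond order of 1.39 and N5-O6 with a bond order of 1.33. Counted as progress, the two forming bonds have made 33% of their change in bond order on average. As to the place of the saddle point along the path, the blind forecast that the transition state would be central does not hold: this is an early transition state.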